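In `c1ccc([C:3](/[CH:8]=[CH:9]\[CH:4]=[CH2:6])=[CH2:1])cc1>>c1ccc([C:3]2=[CH:8][CH:9]=[CH:4][CH2:6][CH2:1]2)cc1`, a phenyl group sits on C3, and the five other carbons of the reacting chain bear hydrogen alone. The step drawn here, read from left to right, is a 6 pi electrocyclic ring closure. The reactant is an open-chain triene whose six reacting carbons run in the order C1, C3, C8, C9, C4, C6. Its three double bonds are C3-C1, C9-C8 and C6-C4, and the two single bonds between them are C8-C3 and C4-C9. The central double bond, C9-C8, is drawn cis, with C3 and C4 on the same side of it. The two ends of the chain, C1 and C6, are methylene carbons, each with two hydrogens, while C8, C9 and C4 each carry one hydrogen. C3 carries no hydrogen: its three neighbours are C1, C8 and a carbon of the phenyl group. The phenyl group holds no labelled atom, and no bond to it forms or breaks. Between C6 and C1 a new single bond forms. C3-C1 drops to a single bond, as do C9-C8 and C6-C4. C8-C3 rises to a double bond, and so does C4-C9. No hydrogen changes place. The product holds a new ring of six carbons with its two double bonds at C8-C3 and C4-C9; C1 and C6 are now the two methylene carbons of that ring, and C3 bears the phenyl group. Gas phase, electronic energies, barriers from the reactant at its lowest located minimum; the geometries come from B3LYP-D3(BJ)/def2-SVP. This step's barrier reads 24.1 kcal/mol at B3LYP-D3(BJ)/def2-SVP and 25.1 kcal/mol at B3LYP-D3(BJ)/def2-TZVP, a move by +1.0 kcal/mol. Its class, 171 steps computed alike, has a median of +0.6 kcal/mol for that change, with eight of ten from +0.1 kcal/mol to +1.0 kcal/mol: this step lies at the upper edge of that span. For a next step of this class computed alike: add the class's median to the barrier at B3LYP-D3(BJ)/def2-SVP and allow for 0.5 kcal/mol: so near the sum came to the barrier at B3LYP-D3(BJ)/def2-TZVP in eight of ten or more of these steps. Held against this step: the sum, 24.7 kcal/mol, lies 0.4 kcal/mol from the barrier at B3LYP-D3(BJ)/def2-TZVP, 25.1 kcal/mol: inside the allowance.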